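`CO[C:9]([O:8][CH2:1][C:4](C1CC1)=[CH2:7])=[S:3]`

S3-C7 has to be made and O8-C1 has to be broken on the way across `CO[C:9]([O:8][CH2:1][C:4](C1CC1)=[CH2:7])=[S:3]>>CO[C:9](=[O:8])[S:3][CH2:7][C:4](C1CC1)=[CH2:1]`.

The step drawn here, read from left to right, is a [3,3] rearrangement of an O-allylic thiono compound to the S-allylic thiolo compound, drawn as one step.

What is the molecule on the left? C9 carries a methoxy group, a double bond to S3 and a single bond to O8. O8 is joined to the methylene carbon C1, C1 to C4, and C4 by a double bond to the methylene end C7.

What else sits at the reacting atoms? C4 bears a cyclopropyl group, a three-membered ring of carbon, and C1 and C7 each bear two hydrogens.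

Which further bonds differ between the two drawings? C9-O8 rises to a double bond, and S3-C9 drops to a single bond. C1-C4 rises to a double bond, and C4-C7 drops to a single bond.

What is the molecule on the right? C9 is now a carbonyl carbon with S3 as its sulfur substituent. C7, an alkene end on the left, is the carbon that bears sulfur, and C1, which bore oxygen on the left, is the alkene end.

As its zero a barrier has the reactant at its lowest located minimum; a solvent model enters by single points alone, on the geometries optimised in the gas phase; one level serves throughout, B3LYP-D3(BJ)/def2-SVP, and the energies are electronic.

This step's barrier stands at 25.6 kcal/mol in the gas phase and at 23.1 kcal/mol in a conductor-like polarizable continuum model of acetonitrile, a shift of -2.5 kcal/mol with the change of medium.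

With 367 steps of this class counted, the median of the shifts is -1.6 kcal/mol, and -2.5 kcal/mol to -0.5 kcal/mol is the span of eight in ten; this step belongs to those counted and lies at the lower edge of that span.

Should a further step of the class come up, take 1.6 kcal/mol off the value in the gas phase, and the result estimates that step's barrier in the conductor-like model of acetonitrile; that estimate has a margin of 1.1 kcal/mol, the span's greatest distance from the median; the margin tells how well the one medium's barrier can stand in for the other's, nothing on the continuum model's accuracy; at 1.1 kcal/mol the margin is over half of the median's 1.6 kcal/mol: the rule says which way the barrier shifts rather than how far.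

Carried out on this step, the rule gives 25.6 kcal/mol less 1.6 kcal/mol, that is 24.0 kcal/mol; in the conductor-like model of acetonitrile the calculation finds 23.1 kcal/mol, and that leaves 0.9 kcal/mol, inside the margin; without the 1.6 kcal/mol of the rule the gap is 2.5 kcal/mol.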